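`O=[C:5]=[CH:4]Cl.CCO[CH:7]=[CH2:2]`

Bonds to make: C4-C7 and C5-C2, in `O=[C:5]=[CH:4]Cl.CCO[CH:7]=[CH2:2]>>CCO[C@@H:7]1[C@@H:4](Cl)[C:5](=O)[CH2:2]1`.

The step drawn here, read from left to right, is a [2+2] cycloaddition of a ketene with an alkene to a cyclobutanone.

One molecule is chloroketene: C5 is the central carbon, double-bonded to oxygen and to C4, and C4 bears one chlorine and one hydrogen. The other is ethyl vinyl ether: C7 bears the ethoxy oxygen and one hydrogen, and C2 is the methylene end of the double bond. C4-C5 drops to a single bond, and C2-C7 drops to a single bond. In the product, C7, C4, C5 and C2 make up a four-membered ring, with C5 as the carbonyl carbon between C4 and the methylene carbon C2. The chlorine on C4 and the ethoxy group on C7 sit on neighbouring ring atoms, and both carbons are drawn as stereocentres.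

Every barrier is taken from the separated molecules; every structure stays as optimised in the gas phase; a solvent model changes the energy alone; the barriers told here are electronic energies, all at B3LYP-D3(BJ)/def2-SVP. For this step the calculation gives a barrier of 5.3 kcal/mol in the gas phase and of 2.5 kcal/mol in a conductor-like polarizable continuum model of toluene, a shift of -2.8 kcal/mol with the change of medium. With 79 steps of this class counted, a median shift of -1.7 kcal/mol is found, and a span of -3.1 kcal/mol to -0.9 kcal/mol for eight of ten; this step is one of the counted; it lies within that span. For a further step that belongs to this class, the barrier in the gas phase less 1.7 kcal/mol serves as the estimate of the one in the conductor-like model of toluene; the margin that goes with the estimate is 1.4 kcal/mol, the farthest that the span runs from its median; the margin is as wide as the shift scatters in the class and says nothing of a model's accuracy; at 1.4 kcal/mol the margin is over half of the median's 1.7 kcal/mol: the rule says which way the barrier shifts rather than how far. Worked through for this step, 5.3 kcal/mol less 1.7 kcal/mol equals 3.6 kcal/mol; in the conductor-like model of toluene the calculation finds 2.5 kcal/mol, so that 1.1 kcal/mol lies between the two, inside the margin; without the 1.7 kcal/mol of the rule the gap is 2.8 kcal/mol.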